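Let us start with what the drawing tells us. The furan `CO[c:9]1[cH:4][cH:3]o[cH:6]1` carries a methoxy group on C9, and C9 stands between C4 and C6; C3 and C6 are the two ring carbons next to the ring oxygen. The alkene `[CH2:2]=[CH:7]C(=O)C(F)(F)F` has a bare methylene end, C2, and on C7 a carbonyl group that bears the trifluoromethyl group. In the product `CO[C:9]1=[CH:4][C@@H:3]2[CH2:2][C@H:7](C(=O)C(F)(F)F)[C@H:6]1O2` two new bonds are drawn. C3-C2 forms and C6-C7 forms. C4-C9 rises to a double bond, while C2-C7, C3-C4 and C6-C9 drop to single bonds. The reacting atoms form a ring of six atoms at the saddle point, and the arrangement is endo, with the enone s-cis.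

Now, how high is the barrier of this step? And which number do we mean when we say that word? We fix a convention on the board: energies are given in electronic energy at ωB97M-V/def2-TZVP//B3LYP-D3(BJ)/def2-SVP in the gas phase, unless something else is named, and a barrier is counted from the separated molecules. Under that convention we write down a barrier in electronic energy above the separated molecules at ωB97M-V/def2-TZVP//B3LYP-D3(BJ)/def2-SVP in the gas phase that comes to 8.7 kcal/mol.

We walk through the kinds of energy next. With the vibrational ground level included we have a barrier in electronic energy with zero-point energy above the separated molecules at ωB97M-V/def2-TZVP//B3LYP-D3(BJ)/def2-SVP in the gas phase that comes to 10.3 kcal/mol. The thermal step beyond that leaves us with a barrier in enthalpy above the separated molecules at ωB97M-V/def2-TZVP//B3LYP-D3(BJ)/def2-SVP in the gas phase that comes to 9.6 kcal/mol. Let us pause for a definition before we write anything further on the board. The free energy of activation is the free energy of the saddle point minus that of the chosen starting state, the quantity that enters a rate expression. For this saddle point we obtain a barrier in free energy (harmonic, 1 atm) above the separated molecules at ωB97M-V/def2-TZVP//B3LYP-D3(BJ)/def2-SVP in the gas phase that comes to 24.2 kcal/mol. What does the treatment of the low modes do to it? The answer on the board is a barrier in free energy (low modes after Grimme, 1 atm) above the separated molecules at ωB97M-V/def2-TZVP//B3LYP-D3(BJ)/def2-SVP in the gas phase that comes to 24.7 kcal/mol. Changing the standard state in the harmonic treatment, we note a barrier in free energy (harmonic, 1 M) above the separated molecules at ωB97M-V/def2-TZVP//B3LYP-D3(BJ)/def2-SVP in the gas phase that comes to 22.3 kcal/mol. As for the size of that last correction on the geometry's own surface, going from electronic energy to free energy (harmonic, 1 M) at B3LYP-D3(BJ)/def2-SVP in the gas phase raises the barrier, counted from the separated molecules, by 13.5 kcal/mol.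

Then we keep the geometries and change the level. Side by side, with the saddle point and the minima on both sides kept as optimised at B3LYP-D3(BJ)/def2-SVP, the barrier in electronic energy above the separated molecules in the gas phase comes to 1.9 kcal/mol at B3LYP-D3(BJ)/def2-SVP, 1.6 kcal/mol at B3LYP-D3(BJ)/6-31G(d), 5.8 kcal/mol at M06-2X/6-311+G(d,p), 5.7 kcal/mol at ωB97X-D/def2-SVP and 8.7 kcal/mol at ωB97M-V/def2-TZVP. Against the geometry's own level, going from B3LYP-D3(BJ)/def2-SVP to B3LYP-D3(BJ)/6-31G(d)//B3LYP-D3(BJ)/def2-SVP, in electronic energy in the gas phase, moves the barrier, counted from the separated molecules, by 0.3 kcal/mol, which counts as about the same. For the next one, going from B3LYP-D3(BJ)/def2-SVP to M06-2X/6-311+G(d,p)//B3LYP-D3(BJ)/def2-SVP, in electronic energy in the gas phase, raises the barrier, counted from the separated molecules, by 3.9 kcal/mol. Likewise, going from B3LYP-D3(BJ)/def2-SVP to ωB97X-D/def2-SVP//B3LYP-D3(BJ)/def2-SVP, in electronic energy in the gas phase, raises the barrier, counted from the separated molecules, by 3.8 kcal/mol.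

What does a surrounding medium do? For the first continuum, going from the gas phase to the SMD (solvation model based on density) continuum model of toluene at B3LYP-D3(BJ)/def2-SVP, in electronic energy, moves the barrier, counted from the separated molecules, by 0.0 kcal/mol, which counts as about the same. For the other solvent, going from the gas phase to the SMD (solvation model based on density) continuum model of acetonitrile at B3LYP-D3(BJ)/def2-SVP, in electronic energy, moves the barrier, counted from the separated molecules, by 0.3 kcal/mol, which counts as about the same.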